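`C[C@@H:8]1[CH:7]=[C:4](C(F)(F)F)[CH2:3][S:6]1(=O)=O`

No bond has to be made between atoms that were apart in the starting material, and two have to go: C8-S6 breaks and C3-S6 breaks. Along the carbon chain, C8-C7 rises to a double bond, C4-C3 rises to a double bond, and C7-C4 drops to a single bond. With labels on the reacting atoms, the whole change reads `C[C@@H:8]1[CH:7]=[C:4](C(F)(F)F)[CH2:3][S:6]1(=O)=O>>C/[CH:8]=[CH:7]/[C:4](C(F)(F)F)=[CH2:3].O=[S:6]=O`.

The starting material is `C[C@@H]1C=C(C(F)(F)F)CS1(=O)=O`, a five-membered ring of four carbons and one sulfur. In its labelled form, `C[C@@H:8]1[CH:7]=[C:4](C(F)(F)F)[CH2:3][S:6]1(=O)=O`, the ring runs from S6 to C8, C7, C4 and C3, and closes back on S6. The sulfur carries two oxygens, each doubly bonded. C8 is a stereocentre: it holds one hydrogen and a methyl group, and it is bonded to S6 and C7. C7 holds one hydrogen and is one end of the ring double bond. C4 is the other end and carries the trifluoromethyl group. C3 is a methylene carbon with two hydrogens, lying between C4 and S6.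

Two molecules come out of this one ring. The small one is `O=[S:6]=O`, sulfur dioxide: S6 with the same two oxygens, now free of carbon. The other is `C=C(/C=C/C)C(F)(F)F`, labelled `C/[CH:8]=[CH:7]/[C:4](C(F)(F)F)=[CH2:3]`, an open chain that runs C8, C7, C4, C3. The methyl group stays on C8, which keeps its one hydrogen but is no longer a stereocentre. The double bond at that end is drawn with the methyl group and C4 on opposite sides. C7 keeps its hydrogen. The trifluoromethyl group stays on C4, now an inner carbon of the chain, and C3 ends up as the methylene carbon at the chain's free end, still with its two hydrogens.

A card of this reaction's class is counted over 36 reactions that we have computed ourselves, each with a path that joins its two ends; each is, as drawn, a cheletropic loss of sulfur dioxide from a 3-sulfolene to a diene; all of them are computed here along the path that forms the new stereogenic double bond in the (E) form, start from a 3-sulfolene with groups at position 2 or 5 and at position 3 or 4, and vary in the group on a double-bond carbon of 3-sulfolene, with a fixed methyl group on the saturated ring carbon on the far side of the double bond. At ωB97M-V/def2-TZVP//B3LYP-D3(BJ)/def2-SVP in the gas phase, all energies are electronic; a barrier counts from the minimum at the reactant end of the path. The card's median barrier is 32.4 kcal/mol, and eight of ten of its barriers lie between 31.3 kcal/mol and 33.3 kcal/mol. With each member left out in turn, the median of the others misses its barrier by 0.7 kcal/mol on the mean and comes within two kcal/mol for 97% of them. Left out in its turn, this reaction is given 32.4 kcal/mol. Computed for this reaction itself, the barrier is 33.3 kcal/mol. That lies at the upper edge of the span of the card's middle eight tenths. The estimate is 0.9 kcal/mol too low; this miss is about as large as the card's mean error, 0.7 kcal/mol. At the saddle point, C8-S6: between 2.42 Å and 2.48 Å in eight of ten of the card's reactions, 2.46 Å by the card's estimate, 2.42 Å in the calculation; C3-S6: between 2.10 Å and 2.20 Å in eight of ten of the card's reactions, 2.14 Å by the card's estimate, 2.26 Å in the calculation. The saddle point is central, judged by how far the bond changes have come.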